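How high is the barrier for the one step drawn here, `C1[C@@H](C[C@H](n2nnc(c2)C#C[CH2:2]c2ccccc2)C)O[C@H](C1)[C@H](C(N(CC)CC)=O)C.[N:1]1(C(c2ccccc2C1=O)=O)[O:8]>>O1[C@@H]([C@@H](C)C(=O)N(CC)CC)CC[C@H]1C[C@@H](C)n1nnc(C#C[CH:2]c2ccccc2)c1.c1c2c(C(=O)[N:1]([OH:8])C2=O)ccc1`?

In kind, the step is a hydrogen atom transfer to the phthalimide N-oxyl radical.

A sceptic reads the structures with care before asking for any number. On the left, C2 carries H2, a phenyl ring and one carbon of an alkyne. The other alkyne carbon is bonded to a five-membered ring with three nitrogen atoms. In the second reactant, O8 carries the unpaired electron and is bonded to N1, which sits between two carbonyl groups. On the right, C2 bears the unpaired electron and O8 holds the former H2. So C2-H2 breaks and H2-O8 forms, in the same step.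

What has to be known next is geometry. How long is the bond that must break? The substrate shows C2-H2 at 1.09 Å at the path's reactant end. And how far is H2 from each of its two neighbours at the transition state? The optimised structure has 1.28 Å for H2-O8 and 1.29 Å for C2-H2 at the saddle. The new bond in the hydroxy group of the phthalimide product comes to an H2-O8 distance of 0.97 Å in the path's last minimum.

N1-O8 is drawn as a single bond on both sides, so the drawing cannot tell us about it. Does its length change between the three structures? The computation shows N1-O8 at 1.25 Å at the reactant end of the path, an N1-O8 distance of 1.31 Å at the transition state and an N1-O8 distance of 1.37 Å at the product end.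

Now the energies, and the terms on which they are counted must be clear. Gas-phase electronic energy is meant, measured from the complex of both partners. The origin of both energies and geometries is the neural network potential OrbMol v2. The potential approximates ωB97M-V with def2-TZVPD. Each electronic energy includes a correction from a small network taught on similar steps at the potential's target DFT level.

What does the step cost? The computed answer is a 27.5 kcal/mol barrier. And how do the two sides of the step compare? The calculation returns a reaction energy of -0.2 kcal/mol from the first minimum to the last, the products lying together as one complex. The start is one located arrangement of the partners, in one conformer, which need not be the lowest. Zero-point energy is missing from the electronic energies, while a hydrogen moves in this step.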